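Which groups sit at the reacting atoms of this step, and which bonds are new on the product side?

Start from the groups at the reacting atoms, in the step as drawn: `C/[N:5]=[CH:9]/[C:2](Cl)=[CH:7]\[O:8][C:6](C)=O>>C[N:5](/[CH:9]=[C:2](/Cl)[CH:7]=[O:8])[C:6](C)=O`. As drawn, from left to right, this step is a 1,5-shift of an acyl group from oxygen to nitrogen.

The reactant is an enol acetate that also carries an imine. N5 is the imine nitrogen: it bears a methyl group and is doubly bonded to C9, a carbon with one hydrogen. C9 is joined to C2, which bears the chlorine and is doubly bonded to C7. C7 has one hydrogen and bears O8, and O8 bears C6, the carbonyl carbon of the acetyl group, with its methyl group and its own carbonyl oxygen.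

The product is an enamide with an aldehyde end. Its N5 bears three carbons: the methyl carbon, C9 and C6. One new bond stands on the product side, N5-C6, and one is gone, O8-C6. Along the chain, N5-C9 drops to a single bond, C9-C2 rises to a double bond, C2-C7 drops to a single bond, and C7-O8 rises to a double bond. C7 with O8 is the aldehyde group of the product.

The energies are electronic, in the gas phase; by reaction energy is meant the difference between the reactant and the product, each at its lowest located minimum; the geometries come from B3LYP-D3(BJ)/def2-SVP and stay the same at both levels. For this step the calculation gives a reaction energy of -9.4 kcal/mol at B3LYP-D3(BJ)/def2-SVP and of -5.8 kcal/mol at ωB97M-V/def2-TZVP; that is a shift of +3.6 kcal/mol. In this class, with 156 steps counted, the median shift is +2.6 kcal/mol, with eight of ten between +0.7 kcal/mol and +3.4 kcal/mol; this step, one of those counted, lies over that span. With a further step of this class in hand, its reaction energy at B3LYP-D3(BJ)/def2-SVP plus 2.6 kcal/mol stands for the one at ωB97M-V/def2-TZVP, allowing 1.9 kcal/mol, that span's farthest reach from its median; the margin tells how well the one level can stand in for the other in this class, not how accurate either is. For this step the rule yields -9.4 kcal/mol plus 2.6 kcal/mol, that is -6.8 kcal/mol; the value computed at ωB97M-V/def2-TZVP is -5.8 kcal/mol; the two values lie 1.0 kcal/mol apart, inside the margin; since the margin is the span's longer side, a step beyond the end nearer the median can still lie inside it.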